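`Clc1cccc(-c2cc[n:4]cc2)c1.[CH2:3]1[O:8][O:5]1`

Notes to self, reading the structures before anything else. N4 is a bare pyridine nitrogen with a ring carbon on each side, and the chlorophenyl group sits on the ring carbon opposite it. The partner is a three-membered ring of one carbon and two oxygens. The carbon, C3, is a methylene, and O5 and O8 are joined to each other. Drawn in full: `Clc1cccc(-c2cc[n:4]cc2)c1.[CH2:3]1[O:8][O:5]1>>Clc1cccc(-c2cc[n+:4]([O-:8])cc2)c1.[CH2:3]=[O:5]`.

As drawn, from left to right, this step is an oxidation of a pyridine at nitrogen to its N-oxide by a dioxirane.

N4-O8 forms, while O8-O5 and O8-C3 break. O5-C3 rises to a double bond, and formaldehyde is left.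

The forecaster pictured a single transition state, with the lone pair on N4 attacking O8. The forecaster reasoned that the weak oxygen-oxygen bond should make this partner very reactive. It reasoned that the transition state should come early. The forecaster thought the pyridine nitrogen a reasonably good nucleophile. It judged the effect of the chlorophenyl group on N4 to be small. For the reaction energy, the forecaster reasoned that opening the ring should cost less than the new nitrogen-oxygen bond returns. It expected the carbon-oxygen double bond of formaldehyde to add to the gain. It concluded that the step should release energy.

Now the climb itself. Energies are given in electronic energy at ωB97M-V/def2-TZVP//B3LYP-D3(BJ)/def2-SVP in the gas phase and a barrier is counted from the separated molecules, unless something else is named. The calculation gives a 20.8 kcal/mol barrier at ωB97M-V/def2-TZVP//B3LYP-D3(BJ)/def2-SVP in the gas phase, in electronic energy, above the separated molecules. The blind forecast of 9.0 kcal/mol for the barrier in electronic energy above the separated molecules at ωB97M-V/def2-TZVP//B3LYP-D3(BJ)/def2-SVP in the gas phase proved 11.8 kcal/mol too low.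

Next, the kind of energy. Zero-point energy is the vibrational energy that a molecule keeps in its lowest vibrational state. With that term the saddle point has a 20.7 kcal/mol barrier at ωB97M-V/def2-TZVP//B3LYP-D3(BJ)/def2-SVP in the gas phase, in electronic energy with zero-point energy, above the separated molecules. Enthalpy comes next, with a 20.7 kcal/mol barrier at ωB97M-V/def2-TZVP//B3LYP-D3(BJ)/def2-SVP in the gas phase, in enthalpy, above the separated molecules. Free energy brings a 31.1 kcal/mol barrier at ωB97M-V/def2-TZVP//B3LYP-D3(BJ)/def2-SVP in the gas phase, in free energy (harmonic, 1 atm), above the separated molecules. The Grimme treatment of the low modes leaves a 32.3 kcal/mol barrier at ωB97M-V/def2-TZVP//B3LYP-D3(BJ)/def2-SVP in the gas phase, in free energy (low modes after Grimme, 1 atm), above the separated molecules. A change of standard state turns the harmonic figure into a 29.2 kcal/mol barrier at ωB97M-V/def2-TZVP//B3LYP-D3(BJ)/def2-SVP in the gas phase, in free energy (harmonic, 1 M), above the separated molecules. The same change on the Grimme figure yields a 30.4 kcal/mol barrier at ωB97M-V/def2-TZVP//B3LYP-D3(BJ)/def2-SVP in the gas phase, in free energy (low modes after Grimme, 1 M), above the separated molecules.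

Then the level of theory, on unchanged structures. On the geometries optimised at B3LYP-D3(BJ)/def2-SVP, the saddle point's and those of the minima on both sides, the barrier in electronic energy above the separated molecules in the gas phase comes to 10.1 kcal/mol at B3LYP-D3(BJ)/def2-SVP, 16.3 kcal/mol at ωB97X-D/6-311+G(d,p), 19.6 kcal/mol at ωB97X-D/def2-TZVP and 20.8 kcal/mol at ωB97M-V/def2-TZVP. Two gaps are worth writing down. With B3LYP-D3(BJ)/def2-SVP as the reference, ωB97X-D/6-311+G(d,p)//B3LYP-D3(BJ)/def2-SVP gives a barrier, counted from the separated molecules, that is 6.2 kcal/mol higher, in electronic energy in the gas phase. With B3LYP-D3(BJ)/def2-SVP as the reference, ωB97X-D/def2-TZVP//B3LYP-D3(BJ)/def2-SVP gives a barrier, counted from the separated molecules, that is 9.5 kcal/mol higher, in electronic energy in the gas phase.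

Solvent comes in at the end. Toluene goes first, with two models. The barrier, counted from the separated molecules, falls by 4.8 kcal/mol on the way from the gas phase into a conductor-like polarizable continuum model of toluene, at B3LYP-D3(BJ)/def2-SVP, in electronic energy. The barrier, counted from the separated molecules, falls by 3.9 kcal/mol on the way from the gas phase into the SMD (solvation model based on density) continuum model of toluene, at B3LYP-D3(BJ)/def2-SVP, in electronic energy. Then acetonitrile, again with two models. The barrier, counted from the separated molecules, falls by 9.4 kcal/mol on the way from the gas phase into a conductor-like polarizable continuum model of acetonitrile, at B3LYP-D3(BJ)/def2-SVP, in electronic energy. The barrier, counted from the separated molecules, falls by 7.2 kcal/mol on the way from the gas phase into the SMD (solvation model based on density) continuum model of acetonitrile, at B3LYP-D3(BJ)/def2-SVP, in electronic energy.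

Last, where the step leads. The path ends with a reaction energy of -26.0 kcal/mol at ωB97M-V/def2-TZVP//B3LYP-D3(BJ)/def2-SVP in the gas phase, in electronic energy, between the minima at the two ends of the path. The geometry's own level gives a reaction energy of -33.0 kcal/mol at B3LYP-D3(BJ)/def2-SVP in the gas phase, in electronic energy, between the minima at the two ends of the path. The calculation also has a reaction energy of -27.1 kcal/mol at ωB97M-V/def2-TZVP//B3LYP-D3(BJ)/def2-SVP in the gas phase, in electronic energy, between the separate, relaxed molecules of the two sides. The blind forecast of -36.0 kcal/mol for the reaction energy in electronic energy between the separate, relaxed molecules of the two sides at ωB97M-V/def2-TZVP//B3LYP-D3(BJ)/def2-SVP in the gas phase proved 8.9 kcal/mol too low.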